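Student: When somebody quotes the barrier of this allyl shift, which number is meant?

Start with the bonds. In `CCOc1cc[c:1]([O:8][CH2:3][CH:10]=[CH2:5])[cH:2][cH:7]1` the allyl chain hangs on O8 through C3, and its free end is C5. On the way to `CCOC1=[CH:7][C@H:2]([CH2:5][CH:10]=[CH2:3])[C:1](=[O:8])C=C1` the bond C2-C5 forms and the bond O8-C3 breaks. The rest rearranges around these two: C1-O8 rises to a double bond, C3-C10 rises to a double bond, and C10-C5 drops to a single bond. The allyl group is turned end for end, and C2 now carries four single bonds in a ring that was a benzene ring in the reactant. The ethoxy group sits opposite C1 and takes no direct part. At the transition state, six of the labelled atoms form a ring, in a boat shape, and C7 stands outside that ring.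

That leaves three questions. From where is the climb counted? What does each method make of the same geometries? What does a surrounding medium do to it?

A convention comes before any energy: what follows is electronic energy at ωB97M-V/def2-TZVP on geometries from B3LYP-D3(BJ)/def2-SVP in the gas phase wherever nothing else is named, with each barrier counted from the reactant at its lowest located minimum. With this convention the saddle point has a barrier in electronic energy above the reactant at its lowest located minimum at ωB97M-V/def2-TZVP//B3LYP-D3(BJ)/def2-SVP in the gas phase that comes to 44.1 kcal/mol.

Now the starting point. The path from the saddle point back to the reactant side ends in a minimum of its own, and counting from there gives a barrier in electronic energy above the minimum at the reactant end of the path at ωB97M-V/def2-TZVP//B3LYP-D3(BJ)/def2-SVP in the gas phase that comes to 43.5 kcal/mol.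

Next the level, with the geometries kept as they are: on the geometries optimised at B3LYP-D3(BJ)/def2-SVP, the saddle point's and those of the minima on both sides, the barrier in electronic energy above the reactant at its lowest located minimum in the gas phase comes to 36.6 kcal/mol at B3LYP-D3(BJ)/def2-SVP, 41.8 kcal/mol at ωB97X-D/6-311+G(d,p), 45.5 kcal/mol at ωB97X-D/def2-SVP, 43.3 kcal/mol at ωB97X-D/def2-TZVP and 44.1 kcal/mol at ωB97M-V/def2-TZVP. How far does each change of method move the barrier? In electronic energy in the gas phase, the change from B3LYP-D3(BJ)/def2-SVP to ωB97X-D/def2-SVP//B3LYP-D3(BJ)/def2-SVP raises the barrier, counted from the reactant at its lowest located minimum, by 8.9 kcal/mol. In electronic energy in the gas phase, the change from B3LYP-D3(BJ)/def2-SVP to ωB97X-D/def2-TZVP//B3LYP-D3(BJ)/def2-SVP raises the barrier, counted from the reactant at its lowest located minimum, by 6.7 kcal/mol. In electronic energy in the gas phase, the change from B3LYP-D3(BJ)/def2-SVP to ωB97X-D/6-311+G(d,p)//B3LYP-D3(BJ)/def2-SVP raises the barrier, counted from the reactant at its lowest located minimum, by 5.2 kcal/mol.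

The medium comes at the end, with two models for each of two solvents. For acetonitrile, going from the gas phase to a conductor-like polarizable continuum model of acetonitrile at B3LYP-D3(BJ)/def2-SVP, in electronic energy, lowers the barrier, counted from the reactant at its lowest located minimum, by 2.0 kcal/mol. With the other model, going from the gas phase to the SMD (solvation model based on density) continuum model of acetonitrile at B3LYP-D3(BJ)/def2-SVP, in electronic energy, lowers the barrier, counted from the reactant at its lowest located minimum, by 1.3 kcal/mol. For toluene, going from the gas phase to a conductor-like polarizable continuum model of toluene at B3LYP-D3(BJ)/def2-SVP, in electronic energy, lowers the barrier, counted from the reactant at its lowest located minimum, by 1.1 kcal/mol. Finally, going from the gas phase to the SMD (solvation model based on density) continuum model of toluene at B3LYP-D3(BJ)/def2-SVP, in electronic energy, moves the barrier, counted from the reactant at its lowest located minimum, by 0.8 kcal/mol, which counts as about the same.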